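The bonds to be made and broken stand in `O=[C:6]1CN2C[CH2:1][C@H:4]21>>O=[CH:6]CN1C[CH:1]=[CH:4]1`: C6-H1 has to form, while C1-H1 and C6-C4 have to break. This step is classed by the bonds that change in it: a carbon-hydrogen bond forms, a carbon-carbon bond breaks, a carbon-hydrogen bond breaks and a carbon-carbon single bond becomes a double bond; the other members are steps that start from one molecule, taken from two public data sets and computed anew, that share this pattern. Membership goes by the changing bonds and by which of them share an atom, not by what else the molecule bears; the largest member has 10 non-hydrogen atoms.

What is the reactant? It is a bicyclic amino ketone, in which two four-membered rings share the bond between the nitrogen and C4. One ring holds the nitrogen, a methylene carbon, the carbonyl carbon C6 and C4. The other holds the nitrogen, a second methylene carbon, C1 and C4.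

What do the reacting carbons bear? C6 carries the carbonyl oxygen, is bonded to C4 and to the methylene carbon beside the nitrogen, and has no hydrogen. C4 is the stereocentre: it has one hydrogen and is bonded to the nitrogen, C1 and C6. C1 is itself a methylene carbon, and H1 is one of its two hydrogens.

Which ring opens? C6-C4 is a bond of the ketone ring, so that ring opens when it breaks.

What is new in the product? C6 now bears the former H1 and belongs to an aldehyde group at the end of a chain on the nitrogen. C1-C4 rises to a double bond inside the four-membered ring, and C1 and C4 each bear one hydrogen.

In this class one molecule passes through the saddle point; level, geometries and harmonic frequencies: B3LYP-D3(BJ)/def2-SVP; an ideal gas, 298.15 K, 1 atm; barriers count from the minimum at the reactant end of the path. The Gibbs free energy of activation is the electronic barrier plus the changes in zero-point energy and thermal enthalpy, plus the entropy term, which is minus the temperature times the change in entropy. A correction of -3.1 kcal/mol leads from this step's barrier of 78.7 kcal/mol in electronic energy to 75.6 kcal/mol in free energy. Four in five of 270 counted steps of the class show a correction from -6.1 kcal/mol to -2.0 kcal/mol, median -3.1 kcal/mol; this step's correction lies inside that range. A margin of 3.0 kcal/mol around the electronic barrier less 3.1 kcal/mol took in at least four in five of these steps: keep it for a further step. Here: 75.6 kcal/mol with the median correction, 75.6 kcal/mol by the calculation: 0.0 kcal/mol apart, inside the margin.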